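`[CH:3]#[N+:2][O-:4].C=CCN1C(=O)[CH:1]=[CH:5]C1=O`

The bonds change within a ring of five atoms: C3, N2 and O4 from one molecule, C1 and C5 from the other. To give names, partner A is `[CH:3]#[N+:2][O-:4]`, which bears N2, C3 and O4, and partner B is `C=CCN1C(=O)[CH:1]=[CH:5]C1=O`, which bears C1 and C5. Partner A is drawn as a chain of three heavy atoms, with a formal positive charge on N2 and a formal negative charge on O4. In partner B, C1 and C5 are the two carbons of the ring double bond, and each has a carbonyl group as its neighbour; the allyl group on the imide nitrogen has a double bond of its own and takes no part in this step.

Reading the product against the starting materials, C3-C1 forms and O4-C5 forms. C3-N2 drops to a double bond, and C1-C5 drops to a single bond. The outcome is a new five-membered ring joined to the imide ring along one shared edge.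

What does the drawing leave open? How close have the two ends of partner A come to C1 and C5 at the top of the climb? Do the changes come in one go, or is there a stop on the way? What does it cost to get each molecule into shape?

The optimised saddle point has 2.16 Å for C3-C1 and 2.35 Å for O4-C5 at the transition state. For scale, the finished ring shows C3-C1 at 1.51 Å at the product end of the path and O4-C5 at 1.44 Å. To put the making of the bonds on a scale, the charges are IAO charges and the bond orders are of Wiberg's kind, in the IAO basis, at B3LYP-D3(BJ)/def2-SVP. On that scale the bond order of O4-C5 at the transition state, 0.21, is smaller than that of C3-C1, 0.32. In terms of progress, on average the two forming bonds stand at 27% of their change in bond order at the transition state, and the saddle point is early. As for a stop on the way, along the path the bonds change in one stage.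

Does charge pass between the two molecules? In the calculation, partner A has given up 0.05 e of charge at the transition state.

Now the energies, for which the level is ωB97M-V/def2-TZVP//B3LYP-D3(BJ)/def2-SVP in the gas phase and the energies are given in electronic energy, unless something else is named; a barrier is counted from the complex of the two partners. On the cost of shaping, the electronic distortion energy of partner A at B3LYP-D3(BJ)/def2-SVP in the gas phase, 16.9 kcal/mol, is larger than that of partner B, 4.6 kcal/mol. Against that stands an electronic interaction energy of -15.3 kcal/mol between the two distorted partners at the transition state at B3LYP-D3(BJ)/def2-SVP in the gas phase.

How high is the climb? The calculation gives a 16.3 kcal/mol barrier in electronic energy above the complex of the two partners at ωB97M-V/def2-TZVP//B3LYP-D3(BJ)/def2-SVP in the gas phase. And where does the step end? The path closes with a -42.7 kcal/mol reaction energy in electronic energy between the minima at the two ends of the path at ωB97M-V/def2-TZVP//B3LYP-D3(BJ)/def2-SVP in the gas phase.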